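Student: When the hydrogen on the ring carbon of this hydroxy-methyl pyrazole moves over to the neighbouring carbon, what does the journey look like from one end to the other?

Tutor: Let us stand at the reactant end, where every bond is still as drawn. The reactant is `C[c:7]1[cH:1]c(O)n[nH:4]1`, a ring of five atoms. C7 carries the methyl group and is joined in the ring to C1 on one side and to N4 on the other. N4 carries a hydrogen of its own. C1 carries H1, the hydrogen we are going to watch. On the other side of C1 stands the carbon with the hydroxy group, and the second ring nitrogen links that carbon back to N4.

The product is `C[C@H:7]1[C+:1]=C(O)[N-][NH:4]1`. Here the former H1 stands on C7, which now has four single bonds. C1 has no hydrogen and is drawn with a positive charge, and the nitrogen next to N4 is drawn with a negative charge. So two bonds are redrawn: C7-H1 forms and C1-H1 breaks. C7, C1 and H1 are the reacting atoms, and at the transition state they make a ring of three atoms.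

That leaves several things open. How high is the climb? Where on the path does the transition state lie? How do the two bonds to H1 stand relative to each other there? Does the path have one stage or several?

Two conventions come in at this point. On the bonds, by bond order is meant the Wiberg bond order in the IAO basis, by charge the IAO charge. On the energies, barriers are counted from the minimum at the reactant end of the path; unless something else is named they are given in electronic energy, in the gas phase, at B3LYP-D3(BJ)/def2-SVP.

Now we walk. Near the start of the stretch, look at where H1 stands between its two carbons. The calculation gives that at 6% of the stretch of the path in which the bonds change the electronic energy at B3LYP-D3(BJ)/def2-SVP in the gas phase is 48.8 kcal/mol above the minimum at the reactant end of the path, with C7-H1 at 1.75 Å (bond order 0.05), C1-H1 at 1.14 Å (0.88).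

The next thing to look for is the top of the path. According to the calculation, the transition state comes at 70% of the stretch of the path in which the bonds change. As for its character, judged by how far the bond changes have come, the transition state is late. The calculation puts the top at an 83.3 kcal/mol barrier in electronic energy above the minimum at the reactant end of the path at B3LYP-D3(BJ)/def2-SVP in the gas phase. With the same geometries, a second method gives an 81.1 kcal/mol barrier in electronic energy above the minimum at the reactant end of the path at ωB97M-V/def2-TZVP//B3LYP-D3(BJ)/def2-SVP in the gas phase.

What about the two bonds to H1 at that top? The calculation finds that C1-H1 and C7-H1 are about equally far along at the transition state. Each bond also has a midpoint of its own on the path. For the breaking bond, C1-H1 is half changed at 43% of the stretch of the path in which the bonds change. For the forming bond, C7-H1 is half changed at 46% of that stretch.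

On the number of stages, the calculation says that the path has a single stage.

Beyond the top, keep your eye on the same three atoms and on the energy. Ask how long the two distances to H1 have become, and what is left of each bond order, close to the product end. There the calculation gives that at 96% of the stretch of the path in which the bonds change the electronic energy at B3LYP-D3(BJ)/def2-SVP in the gas phase is 82.7 kcal/mol above the minimum at the reactant end of the path, with C7-H1 at 1.13 Å (bond order 0.81), C1-H1 at 1.87 Å (0.09).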